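`CN=[C:6]=[N:5]C.COc1ccc([C:4](=[O:1])[OH:8])cc1>>C/N=[C:6](/[NH:5]C)[O:1][C:4](c1ccc(OC)cc1)=[O:8]`

`CN=[C:6]=[N:5]C.N#Cc1cccc([C:4](=[O:1])[OH:8])c1>>C/N=[C:6](/[NH:5]C)[O:1][C:4](c1cccc(C#N)c1)=[O:8]`

Each of the two reactions drawn here, read from left to right, is an addition of a carboxylic acid to a carbodiimide over a ring of six, giving the O-acylisourea.

The 4-methoxyphenyl member and the 3-cyanophenyl member share one partner, the carbodiimide `CN=[C:6]=[N:5]C`, whose central carbon C6 is doubly bonded to N5 and to a second nitrogen, each nitrogen carrying one methyl group. The other partner is a benzoic acid: `COc1ccc([C:4](=[O:1])[OH:8])cc1` in the 4-methoxyphenyl member and `N#Cc1cccc([C:4](=[O:1])[OH:8])c1` in the 3-cyanophenyl member. The carboxyl groups are labelled alike: C4 is doubly bonded to O1 and singly bonded to O8, and O8 bears H8. The same changes take place in both reactions. C6-O1 forms, N5-H8 forms and O8-H8 breaks, with H8 passing from O8 to N5. N5-C6 drops to a single bond, O1-C4 drops to a single bond and C4-O8 rises to a double bond. The one group changed between the members is the aryl group on C4. C4 keeps its three bonded neighbours and stands next to O1 and O8, the atoms where a bond forms and a bond breaks. The substituent that tells the two aryl groups apart stands further off: the methoxy group is para to the ring carbon bonded to C4, and the cyano group is meta to it. Each product has O1 as a single-bonded bridge between C4 and C6, O8 as the carbonyl oxygen on C4, N5 bearing the former H8 and a methyl group, and a double bond from C6 to the other nitrogen: the acylisourea `C/N=C(/NC)OC(=O)c1ccc(OC)cc1` in the 4-methoxyphenyl member and `C/N=C(/NC)OC(=O)c1cccc(C#N)c1` in the 3-cyanophenyl member.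

The barriers are given in electronic energy, in the gas phase; one set of geometries, from B3LYP-D3(BJ)/def2-SVP, serves both levels; gaps of 1.0 kcal/mol or less are left uncalled; for either member a barrier is the height above the separated molecules. The barriers at M06-2X/def2-TZVP are 8.1 kcal/mol for the 4-methoxyphenyl member and 5.5 kcal/mol for the 3-cyanophenyl member: the two lie 2.6 kcal/mol apart, and the 3-cyanophenyl member has the lower barrier. At ωB97M-V/def2-TZVP the calculation gives 6.7 kcal/mol for the 4-methoxyphenyl member and 3.8 kcal/mol for the 3-cyanophenyl member: the 3-cyanophenyl member has the lower barrier, by 2.9 kcal/mol. The change from M06-2X/def2-TZVP to ωB97M-V/def2-TZVP moves the 4-methoxyphenyl member's barrier by -1.4 kcal/mol and the 3-cyanophenyl member's by -1.7 kcal/mol; the 3-cyanophenyl member's barrier less the 4-methoxyphenyl member's makes a gap of -2.6 kcal/mol before the change and of -2.9 kcal/mol after, a move of 0.3 kcal/mol. For the 37 pairs counted in this class, which 37 reactions make up, the sizes of the moves have these medians: 1.5 kcal/mol for a barrier, 0.2 kcal/mol for a gap; for eight of ten gaps the move is 0.3 kcal/mol or less; the order that is called at M06-2X/def2-TZVP, in 19 pairs, stands at ωB97M-V/def2-TZVP in 19, is turned round in none and is too close to call in none; this pair is one of those counted. With a further pair of the class in view, what the gap is at M06-2X/def2-TZVP serves as the estimate at ωB97M-V/def2-TZVP, and eight of ten stay within 0.3 kcal/mol of that; the barriers themselves move at least twice as far: 1.5 kcal/mol in the median against 0.2 kcal/mol; how true either level is lies outside these numbers. For this pair the gap's move is 0.3 kcal/mol: within the 0.3 kcal/mol that covers eight cases of ten; the order of the two holds, with the 3-cyanophenyl member the lower at M06-2X/def2-TZVP as at ωB97M-V/def2-TZVP.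

How often such an estimate holds was counted on some computed cases of the class; for further cases it may hold less often.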